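I start with the drawing. The reactant is `[H]/N=[CH:9]\[C@H:1](C)/[C:8](O)=[CH:2]\C`. The product is `[H]/N=[CH:9]\[C@@H:2](C)/[C:8](O)=[CH:1]\C`. I read the labels slowly. C9 is the imine carbon, carrying one hydrogen and the double bond to nitrogen. In the reactant C9 hangs on C1. C1 is a stereocentre with a methyl group. C1 is joined to C8, and C8 bears the hydroxyl group. C8 is drawn with a double bond to C2, and C2 carries the other methyl group.

Now the product. C9 sits on C2. C2 has become the stereocentre. C1 now holds the drawn double bond to C8. So the imine carbon has walked from one end of a three-carbon unit to the other end.

I commit to the bond list. C9-C2 forms. C1-C9 breaks. C1-C8 rises to a double bond. C8-C2 drops to a single bond. One bond forms, one bond breaks, and two change order around C8.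

Which atoms take part? C9, C1, C8 and C2. At the transition state the reacting atoms form a ring of four atoms. The two drawings differ only in which end holds the imine group, so reactant and product are close relatives.

How high is the climb over such a ring? I need a convention for the energies: what follows is electronic energy at ωB97M-V/def2-TZVP on geometries from B3LYP-D3(BJ)/def2-SVP in the gas phase wherever nothing else is named, with each barrier counted from the minimum at the reactant end of the path. For this migration the calculation finds a barrier of 71.7 kcal/mol in electronic energy above the minimum at the reactant end of the path at ωB97M-V/def2-TZVP//B3LYP-D3(BJ)/def2-SVP in the gas phase. Between the two ends of the path there is a reaction energy of -2.5 kcal/mol in electronic energy between the minima at the two ends of the path at ωB97M-V/def2-TZVP//B3LYP-D3(BJ)/def2-SVP in the gas phase.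

What number was available beforehand, with nothing computed for this molecule? I turn to relatives of the reaction.

What makes these reactions one class: C9-C2 forms, C1-C9 breaks, and C1-C8 and C8-C2 change their bond order; one reactant molecule; the RGD1 data set, computed anew at B3LYP-D3(BJ)/def2-SVP. Nothing else is shared by rule. The numbers of the class are counted over 55 of the reactions of this class from the RGD1 data set that we have computed anew, each with a path of our own that joins its two ends.

The anchor is a median barrier of the class of 66.0 kcal/mol in electronic energy above the minimum at the reactant end of the path. Toward the upper end stands a 90th-percentile barrier of the class of 89.3 kcal/mol. How did the card do for my case? Here the class card's estimate of 65.7 kcal/mol for the barrier in electronic energy above the minimum at the reactant end of the path at ωB97M-V/def2-TZVP//B3LYP-D3(BJ)/def2-SVP in the gas phase, made without this reaction, came out 6.0 kcal/mol too low. How far can I lean on such a card? Its record is a mean absolute error of 13.1 kcal/mol for the card's own estimate of the barrier in electronic energy (the median of the other members), each member left out in turn. As a count, for 7% of the members the left-out estimate lies within two kcal/mol of the calculated barrier.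

Now the lengths. Where does C9 sit between its old partner and its new one? The class has a median C1-C9 length of 1.94 Å at the transition states of the class and a 10th-percentile C1-C9 length of 1.76 Å. For the forming bond it has a 90th-percentile C9-C2 length of 2.38 Å. For the forming bond in my molecule, the class card's estimate of 1.95 Å for C9-C2 at the transition state, made without this reaction, came out 0.19 Å too short. For the breaking bond, the class card's estimate of 1.94 Å for C1-C9 at the transition state, made without this reaction, came out 0.16 Å too short. This reaction's own saddle point has lengths of 2.14 Å for C9-C2 and 2.10 Å for C1-C9 at the transition state. Which of the two distances is the longer one? In the optimised structure C1-C9 at the transition state, 2.10 Å, is shorter than C9-C2, 2.14 Å. Where along the path does this geometry lie? By the computed path, the saddle point is central. One more convention is needed, for progress of a bond: by bond order is meant the Wiberg bond order in the IAO basis, at B3LYP-D3(BJ)/def2-SVP. Which of the two bonds has come further? On that scale, at the transition state, C1-C9 is further along than C9-C2.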